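The azimine `C/[N:4]=[N+:5](\C)[N-:1]C(=O)C(F)(F)F` carries a methyl group on each of N4 and N5 and a trifluoroacetyl group on N1, while the alkene `C[CH:9]=[CH2:7]` carries a methyl group on C9 and has its methylene end at C7; the product is `C[N:4]1[N:5](C)[N:1](C(=O)C(F)(F)F)[C@@H:9](C)[CH2:7]1`. As drawn, from left to right, this step is a 1,3-dipolar cycloaddition of an azimine to an alkene. In the azimine, N4 is doubly bonded to N5, and N5 is singly bonded to N1. The formal positive charge stands on N5 and the formal negative charge on N1, whose acyl substituent is attached through its carbonyl carbon. That carbonyl carbon has a carbon bearing three fluorines as its neighbour. Two bonds form, N4-C7 and N1-C9. N4-N5 drops to a single bond, and C7-C9 drops to a single bond. The product carries no formal charge, and N1, N5, N4, C7 and C9 make up its saturated ring. C9, which bears a hydrogen and the methyl group in that ring, is drawn as a stereocentre with one defined configuration. The geometries are those optimised in the gas phase, and a solvent model enters by single-point energies on them; one level serves throughout, B3LYP-D3(BJ)/def2-SVP, and the energies are electronic; a barrier is counted from the separated molecules. For this step a barrier of 9.8 kcal/mol in a conductor-like polarizable continuum model of acetonitrile stands beside one of 8.6 kcal/mol in the SMD (solvation model based on density) continuum model of acetonitrile; the shift with the change of model is -1.2 kcal/mol. Among the steps counted for the class, 224 in all, the barrier shifts by a median of -0.7 kcal/mol, in eight of ten steps by -1.2 kcal/mol to -0.3 kcal/mol; this step, itself counted, lies at the lower edge of that span. For a further step that belongs to this class, take 0.7 kcal/mol off its barrier in the conductor-like model of acetonitrile to estimate the one in the SMD model of acetonitrile, plus or minus 0.5 kcal/mol, the span's greatest distance from the median; no error of a continuum model is in that margin, only the spread of the shift; more than half of the median shift is margin here (0.5 kcal/mol of 0.7 kcal/mol): the direction carries to a further step, the size much less so. Taking this step as the case, 9.8 kcal/mol less 0.7 kcal/mol is 9.1 kcal/mol, beside 8.6 kcal/mol computed in the SMD model of acetonitrile, so that 0.5 kcal/mol lies between the two, inside the margin; without the 0.7 kcal/mol of the rule the gap is 1.2 kcal/mol. On the same geometries the more reliable ωB97M-V/def2-TZVP puts this step's gas-phase barrier 7.1 kcal/mol higher than B3LYP-D3(BJ)/def2-SVP does.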